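What does this step do to its four ring atoms, and what margin do I keep on the barrier of a further step of its kind?

Start from the drawing, `C[C@@H:8]1[C:9](=O)[NH:7][C@H:5]1C>>[H]/[N:7]=[CH:5]\C.C[CH:8]=[C:9]=O`: a methyl group and one hydrogen sit on C5, a methyl group and one hydrogen sit on C8, one hydrogen sits on N7, and C9 carries the carbonyl oxygen. Sorted by what happens to the bonds, this step stands with steps that start from one molecule, from two public data sets, recomputed at one level, in which likewise a carbon-carbon bond breaks, a carbon-nitrogen bond breaks, a carbon-carbon single bond becomes a double bond and a carbon-nitrogen single bond becomes a double bond. For the class it counts which bonds change and which of them share an atom, nothing else in the molecule; no member has more than 9 non-hydrogen atoms.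

The reactant `C[C@@H:5]1[NH:7][C:9](=O)[C@H:8]1C` is a cyclic amide, a four-membered ring in the drawn order C5, C8, C9, N7, with the amide link between N7 and C9. C5 and C8 are both drawn as stereocentres. Two ring bonds break: C5-C8 breaks and N7-C9 breaks, and these two bonds share no atom. In the same step, each of the other two ring bonds rises to a double bond. The ring is gone, and two open-chain molecules stand in its place. One is the imine `[H]/[N:7]=[CH:5]\C`, in which C5 is doubly bonded to N7 and bears its methyl group and hydrogen, and N7 bears its hydrogen. The other is the ketene `C[CH:8]=[C:9]=O`, in which C9 stands between double bonds to C8 and to oxygen, and C8 bears its methyl group and hydrogen.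

One level throughout, B3LYP-D3(BJ)/def2-SVP, gas phase, geometries and harmonic frequencies included; in this class one molecule passes through the saddle point; each barrier is taken from the minimum at the reactant end of the path. No vibration is ever at rest; what all of them keep at absolute zero is the zero-point energy, and its change enters the barrier. This step's barrier goes from 63.3 kcal/mol in electronic energy to 60.5 kcal/mol with zero-point energy: by -2.8 kcal/mol. 77 of this class's steps give a median correction of -3.1 kcal/mol; their middle four fifths span -3.9 kcal/mol to -1.9 kcal/mol; the step told here lies inside that range. To estimate a further step of this class, take 3.1 kcal/mol off its electronic barrier and expect to be within 1.2 kcal/mol, as for at least four in five counted steps. Tried on this step: 63.3 kcal/mol with 3.1 kcal/mol taken off comes to 60.2 kcal/mol; the calculation gives 60.5 kcal/mol: 0.3 kcal/mol off, inside the margin.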